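Here is the step as drawn, with labels on the reacting atoms: `C/[C:2]([N:5]=[N+:3]=[N-:6])=[N:4]\C1CCC1>>C[c:2]1[n:5][n:3][n:6][n:4]1C1CCC1`. Start with what sits on those atoms. C2 carries a methyl group and also the azide, attached through N5, and its remaining link is the double bond to N4. N4 carries a cyclobutyl group, attached through one carbon of that ring. The azide is the chain of N5, N3 and N6, drawn with a plus charge on the central atom N3 and a minus charge on the end atom N6. The methyl and cyclobutyl groups are drawn on the same side of the N4-C2 double bond, and the azide stands across from the cyclobutyl group. One molecule goes in and one molecule comes out, with the same atoms on both sides.

As drawn, from left to right, this step is an azide-tetrazole ring closure.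

Now follow the atoms through the step. The end of the azide, N6, has to reach N4, the nitrogen that carries the cyclobutyl group. N4-N6 is the one new bond, and it closes the ring. No bond is marked as breaking, so every atom keeps its neighbours from the reactant and N4 gains N6 as a new one. The five ring atoms are C2, N5, N3, N6 and N4, taken in that order around the ring.

The other bonds of that ring are redrawn around the new link. C2-N5, a single bond in the reactant, gains double-bond character. N4-C2, the double bond of the reactant, drops to a single bond when the product is written with localised bonds. N5-N3 likewise drops from a double to a single bond, and N3 and N6 stay joined.

The product is a tetrazole, a five-membered ring of one carbon and four nitrogens, and it is drawn with no formal charges. The cyclobutyl group, a four-membered carbon ring, comes through the step unchanged. In the product the methyl group is still on C2, now the lone ring carbon, and the cyclobutyl group is still on N4, now a ring nitrogen next to C2.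

Energies are electronic, at B3LYP-D3(BJ)/def2-SVP in the gas phase, counted from the minimum at the reactant end of the path; how far a bond has come means the share made of its change in Wiberg bond order between the path's two ends. This step's barrier is 13.2 kcal/mol and its reaction energy -17.4 kcal/mol. At the saddle point N4-N6 measures 2.19 Å (bond order 0.33). 24%: so far the forming bond has come at the saddle point; over 382 steps of the class, computed alike, the median is 36%, and the middle eight tenths run from 23% to 39%: this step lies at the lower edge of that span, within a point of its end. Halved at the median of their reaction energies, +0.9 kcal/mol, these steps show a median of 25% at the saddle points of the half with the lower reaction energies and of 38% in the other half: in this class the bonds have come less far at the saddle points of the steps with the lower reaction energies; this step is of the half with the lower reaction energies. Its class beside two others computed alike, in the order of their median reaction energies; each gives that median and the median of how far the bonds have come at the saddle points: 405 steps of the kind a 1,3-dipolar cycloaddition of a sulfine (a thiocarbonyl oxide) to an alkyne: -57.5 kcal/mol, 30%; 120 steps of the kind a propargyl Claisen-type [3,3]-sigmatropic rearrangement to an allene: -24.9 kcal/mol, 38%; this step's own class, 382 steps: +0.9 kcal/mol, 36%. In this step's class the bonds have come within 13 points of the class's median in eight of ten or more of the steps: so much to allow for on a next step of the class; less far the lower that next step's reaction energy. At the more reliable ωB97M-V/def2-TZVP the median reaction energy for this step's class would be about -5 kcal/mol in place of +0.9 kcal/mol, so over half of the steps counted for it are downhill, not uphill. At ωB97M-V/def2-TZVP the median reaction energy for the 1,3-dipolar cycloaddition of a sulfine to an alkyne would be about -50 kcal/mol in place of -57.5 kcal/mol.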